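A propynyl group sits on the ring carbon bonded to both reacting atoms in the step `CC#C[C@@H]1[NH:3][CH2:1]1>>CC#C[C@@H]1[NH2+:3][CH-:1]1`. This step is classed by the bonds that change in it: a hydrogen-nitrogen bond forms and a carbon-hydrogen bond breaks; the other members are steps that start from one molecule, taken from two public data sets and computed anew, that share this pattern. Membership goes by the changing bonds and by which of them share an atom, not by what else the molecule bears; the largest member has 9 non-hydrogen atoms. The reactant is an aziridine, its ring made of three atoms: two carbons and one nitrogen. C1 is the ring methylene carbon and bears H1 with a second hydrogen. N3 is the ring nitrogen, bonded to C1 and to the propynyl-bearing carbon, and it bears one hydrogen of its own. The propynyl-bearing carbon is a stereocentre; besides its substituent it holds one hydrogen. The substituent is a carbon-carbon triple bond attached directly to the ring, capped at its other end by a methyl group. Neither C1 nor N3 bears any group other than hydrogen. C1 and N3 are neighbours in the ring, and H1 is the atom shared by both changing bonds: C1-H1 breaks and N3-H1 forms in the same step. The reactant carries no formal charge. In the product, N3 bears two hydrogens and a formal positive charge, and C1 bears one hydrogen and a formal negative charge, the two charged atoms bonded to each other in the ring. One level throughout, B3LYP-D3(BJ)/def2-SVP, gas phase, geometries and harmonic frequencies included; in this class one molecule passes through the saddle point; each barrier is taken from the minimum at the reactant end of the path. At absolute zero the vibrations still hold energy, the zero-point energy; its change up to the saddle point corrects the electronic barrier. For this step the calculation gives 78.4 kcal/mol in electronic energy and 74.9 kcal/mol with zero-point energy: its correction is -3.5 kcal/mol. In the 197 steps counted for this class the median correction is -3.7 kcal/mol, four in five from -4.3 kcal/mol to -3.2 kcal/mol; this step's correction lies inside that range. An estimate for a further step of the class: its electronic barrier with 3.7 kcal/mol taken off, give or take 0.6 kcal/mol; at least four counted steps in five bear that out. The rule's answer for this step is 74.7 kcal/mol, the calculated barrier 74.9 kcal/mol; they part by 0.2 kcal/mol: inside the margin.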